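`Br[C:8]([CH:9]=[C:4]=[O:6])=[O:1].C[C:7](C(F)(F)F)=[O:5]>>C[C@:7]1(C(F)(F)F)[O:1][C:8](Br)=[CH:9][C:4](=[O:6])[O:5]1`

`Clc1ccc([C:8]([CH:9]=[C:4]=[O:6])=[O:1])cc1.C[C:7](C(F)(F)F)=[O:5]>>C[C@@:7]1(C(F)(F)F)[O:1][C:8](c2ccc(Cl)cc2)=[CH:9][C:4](=[O:6])[O:5]1`

One class holds both reactions shown: taken from left to right as drawn, either one is a [4+2] cycloaddition of an alpha-oxoketene with a carbonyl compound to a 1,3-dioxin-4-one.

One change separates the two reactions: the bromo member has a bromine atom on C8 where the 4-chlorophenyl member has a 4-chlorophenyl group. The left-hand side of each member is two separate molecules. One is the alpha-oxoketene: C9 carries one hydrogen and links the carbonyl carbon C8, double-bonded to O1, to the ketene carbon C4, which ends in O6. The other is a ketone whose carbonyl carbon C7, double-bonded to O5, carries a methyl and a trifluoromethyl group. The right-hand side is one molecule with a six-membered ring holding two ring oxygens. Going round it: C7, O1, C8, C9, C4, O5, back to C7. Two bonds form, the same in both members: O1-C7 and C4-O5, each joining the two molecules of the left-hand side. O1-C8 drops to a single bond, C9-C4 drops to a single bond, and C7-O5 drops to a single bond. C8-C9 rises to a double bond. The changed group sits on C8 on both sides, directly on an atom whose bonds change: on the left C8 is the carbonyl carbon, on the right the ring carbon between O1 and C9. The bromine is bonded to C8 itself. The 4-chlorophenyl group is bonded to C8 through one of its ring carbons, and its chlorine stands para to that carbon, away from the atoms whose bonds change.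

Neither the kind of energy nor the medium changes: each number is an electronic reaction energy in the gas phase; lower means further towards the negative; at 1.0 kcal/mol or less apart, two reaction energies are too close to call; the four numbers rest on the structures optimised at B3LYP-D3(BJ)/def2-SVP; one definition serves both members: right-hand side less left-hand side, taken between the separate, relaxed molecules of the two sides.

At B3LYP/def2-SVP the reaction energy of the bromo member is -13.4 kcal/mol and that of the 4-chlorophenyl member -26.3 kcal/mol, so that the 4-chlorophenyl member lies 12.9 kcal/mol lower.

The bromo member has a reaction energy of -19.7 kcal/mol at B3LYP-D3(BJ)/def2-SVP, the 4-chlorophenyl member one of -33.3 kcal/mol: the 4-chlorophenyl member is lower in reaction energy by 13.6 kcal/mol.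

Run the 4-chlorophenyl member's reaction forwards and the bromo member's backwards, on paper: the energy of that exchange is the 4-chlorophenyl member's reaction energy less the bromo member's.

Between B3LYP/def2-SVP and B3LYP-D3(BJ)/def2-SVP the shifts in reaction energy are -6.3 kcal/mol for the bromo member, -7.0 kcal/mol for the 4-chlorophenyl member; with its sign, the difference is -12.9 kcal/mol before and -13.6 kcal/mol after the change, 0.7 kcal/mol apart.

For this class the count runs over 824 pairs, which draw on 468 reactions: 0.5 kcal/mol is the median size of a difference's change, 5.6 kcal/mol that of a reaction energy's shift; in eight pairs out of ten the change is 1.1 kcal/mol or less; a lower member is named at B3LYP/def2-SVP in 568 pairs; at B3LYP-D3(BJ)/def2-SVP that member stays lower in 499, gives way in 1, and the call is too close in 68; this pair was itself counted.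

If a further pair from the class is to be judged, the difference at B3LYP-D3(BJ)/def2-SVP can be put equal to the one at B3LYP/def2-SVP, a rule that is off by 1.1 kcal/mol or less eight times out of ten; in 499 of the 568 ranked pairs the lower member stays the same; for a single reaction energy the median shift is 5.6 kcal/mol, two times the difference's 0.5 kcal/mol or more; agreement between the two settings is counted; the accuracy of either level is a separate matter.

This pair: a change of 0.7 kcal/mol in the difference, within the 1.1 kcal/mol that covers eight pairs in ten; at B3LYP/def2-SVP as at B3LYP-D3(BJ)/def2-SVP, the lower reaction energy belongs to the 4-chlorophenyl member.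

How often such an estimate holds was counted on some computed cases of the class; for further cases it may hold less often.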